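In `[CH2:9]=[N+:5]=[N-:6].CO/[CH:1]=[CH:7]/C>>CO[C@@H:1]1[N:6]=[N:5][CH2:9][C@H:7]1C`, the bonds you have to make are C9-C7 and N6-C1. As drawn, from left to right, this step is a 1,3-dipolar cycloaddition of a diazo compound to an alkene. Does any bond have to break outright? None does: C9-N5 drops to a single bond, and C7-C1 drops to a single bond, each of them a double bond as drawn on the left.

Now take the molecules one at a time. What is the left-hand one? It is diazomethane, `[CH2:9]=[N+:5]=[N-:6]`. C9 is a methylene carbon with two hydrogens and a double bond to N5, and N5 carries a double bond to the terminal N6. Look at the formal charges: plus on N5, minus on N6.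

The right-hand molecule, `CO/[CH:1]=[CH:7]/C`, is an alkene with its double bond between C1 and C7. What sits on those two carbons? C1 bears a methoxy group and one hydrogen. C7 bears a methyl group and one hydrogen. The drawing places the methoxy and methyl groups trans across the double bond.

Which end of the diazo unit meets which alkene carbon? You can read that off the labels: the carbon end, C9, joins the methyl-bearing C7, and the nitrogen end, N6, joins the methoxy-bearing C1. At the saddle point the reacting atoms C9, N5, N6, C1 and C7 form a ring of five atoms.

What is new in `CO[C@@H:1]1[N:6]=[N:5][CH2:9][C@H:7]1C`? You now have a five-membered ring closed by the two new bonds, no formal charges, and a defined configuration drawn at C1 and at C7. N5 and N6 are joined by a double bond in this drawing too.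

Counted from the separated molecules: electronic energies, gas phase, geometries from B3LYP-D3(BJ)/def2-SVP throughout. Between B3LYP-D3(BJ)/def2-SVP and B3LYP-D3(BJ)/def2-TZVP this step's barrier moves by +1.8 kcal/mol: from 17.1 kcal/mol to 18.9 kcal/mol. Among the 633 steps of its class computed alike the median move is +2.9 kcal/mol; between +2.1 kcal/mol and +4.3 kcal/mol lie eight of ten: this step lies under the lower end of that span. A next step of this class computed alike: its barrier at B3LYP-D3(BJ)/def2-SVP plus the class's median, give or take 1.4 kcal/mol, is what to expect at B3LYP-D3(BJ)/def2-TZVP: it held in eight of ten or more of these steps. On this step itself 17.1 kcal/mol with the median added gives 20.0 kcal/mol, 1.1 kcal/mol from the 18.9 kcal/mol at B3LYP-D3(BJ)/def2-TZVP: within that allowance.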